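The reactant `[CH2:7]=[CH:2]/[CH:4]=[C:8](\[CH:9]=[CH2:1])C1OCCO1` carries a chain of six carbons with three double bonds, running C1, C9, C8, C4, C2, C7. Both ends, C1 and C7, are plain methylene ends. The one substituent sits on C8, an inner carbon of the chain: a five-membered ring whose attached carbon bears two oxygen atoms.

What has to change to reach `[CH:2]1=[CH:4][C:8](C2OCCO2)=[CH:9][CH2:1][CH2:7]1`? C7-C1 forms, so a six-membered ring closes. C2-C4 and C8-C9 each rise to a double bond. C7-C2, C4-C8 and C9-C1 each drop to a single bond. No bond breaks.

How high would the climb be? The forecaster reasoned that the substituent stands on an inner carbon and should leave the closing ends alone. It reasoned that the oxygen atoms lie two bonds away from the double bonds and should hardly disturb the closure. The forecaster assumed that the lowest reactant minimum is an extended form, so that curling the chain would cost some energy ahead of the closure itself. A barrier usual for an unactivated ring closure of this kind was expected.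

And the energy of the reaction? The forecaster argued that trading a pi bond for a sigma bond should release energy, and that the loss of conjugation along the chain would take part of it back.

An energy needs its convention: what follows is electronic energy at ωB97M-V/def2-TZVP on geometries from B3LYP-D3(BJ)/def2-SVP in the gas phase wherever nothing else is named, with each barrier counted from the reactant at its lowest located minimum. The saddle point then stands at a barrier of 29.7 kcal/mol in electronic energy above the reactant at its lowest located minimum at ωB97M-V/def2-TZVP//B3LYP-D3(BJ)/def2-SVP in the gas phase. The blind forecast of 30.0 kcal/mol for the barrier in electronic energy above the reactant at its lowest located minimum at ωB97M-V/def2-TZVP//B3LYP-D3(BJ)/def2-SVP in the gas phase came out 0.3 kcal/mol too high, which counts as a hit.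

From where else can one count? Taking the other starting point, the calculation finds a barrier of 23.9 kcal/mol in electronic energy above the minimum at the reactant end of the path at ωB97M-V/def2-TZVP//B3LYP-D3(BJ)/def2-SVP in the gas phase.

What do other levels make of the same geometries? Side by side, on the geometries optimised at B3LYP-D3(BJ)/def2-SVP, the saddle point's and those of the minima on both sides, the barrier in electronic energy above the reactant at its lowest located minimum in the gas phase comes to 27.8 kcal/mol at B3LYP-D3(BJ)/def2-SVP, 27.8 kcal/mol at B3LYP-D3(BJ)/def2-TZVP, 29.4 kcal/mol at M06-2X/6-31G(d) and 29.7 kcal/mol at ωB97M-V/def2-TZVP. For the hybrid with the small basis, set against B3LYP-D3(BJ)/def2-SVP, M06-2X/6-31G(d)//B3LYP-D3(BJ)/def2-SVP raises the barrier, counted from the reactant at its lowest located minimum, by 1.6 kcal/mol, both in electronic energy in the gas phase.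

What does a surrounding medium do? For the polar one, going from the gas phase to the SMD (solvation model based on density) continuum model of acetonitrile at B3LYP-D3(BJ)/def2-SVP, in electronic energy, lowers the barrier, counted from the reactant at its lowest located minimum, by 1.1 kcal/mol. For the other, going from the gas phase to the SMD (solvation model based on density) continuum model of toluene at B3LYP-D3(BJ)/def2-SVP, in electronic energy, moves the barrier, counted from the reactant at its lowest located minimum, by 0.9 kcal/mol, which counts as about the same.

Across the whole step the computed result is a reaction energy in electronic energy between the separate, relaxed molecules of the two sides at ωB97M-V/def2-TZVP//B3LYP-D3(BJ)/def2-SVP in the gas phase that comes to -20.9 kcal/mol. On this last quantity, the blind forecast of -14.0 kcal/mol for the reaction energy in electronic energy between the separate, relaxed molecules of the two sides at ωB97M-V/def2-TZVP//B3LYP-D3(BJ)/def2-SVP in the gas phase came out 6.9 kcal/mol too high.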